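`CC[S@@:4](=O)C(F)F.Clc1ccc([C:7](=[O:2])[O:5][OH:9])cc1`

I start with what is drawn. S4 carries an oxygen, an ethyl group and a difluoromethyl group. In the other molecule, C7 holds the carbonyl oxygen O2 and also O5. O5 is tied to O9, and O9 bears H9. The ring on C7 has a chlorine para to that carbon.

I write the step down: `CC[S@@:4](=O)C(F)F.Clc1ccc([C:7](=[O:2])[O:5][OH:9])cc1>>CC[S@@:4](=O)(C(F)F)=[O:9].Clc1ccc([C:7]([OH:2])=[O:5])cc1`

As drawn, from left to right, this step is an oxidation of a sulfoxide to a sulfone by a peracid.

I count the changes. Two bonds form, S4-O9 and H9-O2. Two break, O9-H9 and O9-O5. As drawn, C7-O2 drops to a single bond and O5-C7 rises to a double bond.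

Now the height of the climb. The forecaster reasoned that the oxygen already on S4 would make the sulfur less nucleophilic. It reasoned that the two fluorines would pull electron density away from sulfur. The forecaster expected little compensation from the ethyl group. The forecaster thought the chlorine would help a little. The forecaster concluded that the barrier should be somewhat higher than with plain alkyl groups on sulfur. The forecaster argued that a weak oxygen-oxygen bond would give way to a strong sulfur-oxygen bond. It concluded that the step should be strongly downhill.

I need an energy now. The level is ωB97M-V/def2-TZVP//B3LYP-D3(BJ)/def2-SVP in the gas phase and the energies are given in electronic energy, unless something else is named; a barrier is counted from the separated molecules. The calculation gives a 19.5 kcal/mol barrier in electronic energy above the separated molecules at ωB97M-V/def2-TZVP//B3LYP-D3(BJ)/def2-SVP in the gas phase. The blind forecast of 24.0 kcal/mol for the barrier in electronic energy above the separated molecules at ωB97M-V/def2-TZVP//B3LYP-D3(BJ)/def2-SVP in the gas phase lies 4.5 kcal/mol over the calculated value.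

I commit to that saddle point and change only the kind of energy. With zero-point energy, I have a 19.3 kcal/mol barrier in electronic energy with zero-point energy above the separated molecules at ωB97M-V/def2-TZVP//B3LYP-D3(BJ)/def2-SVP in the gas phase. Enthalpy brings a 19.5 kcal/mol barrier in enthalpy above the separated molecules at ωB97M-V/def2-TZVP//B3LYP-D3(BJ)/def2-SVP in the gas phase. Free energy brings a 30.8 kcal/mol barrier in free energy (harmonic, 1 atm) above the separated molecules at ωB97M-V/def2-TZVP//B3LYP-D3(BJ)/def2-SVP in the gas phase. Treating the low modes gives a 32.8 kcal/mol barrier in free energy (low modes after Grimme, 1 atm) above the separated molecules at ωB97M-V/def2-TZVP//B3LYP-D3(BJ)/def2-SVP in the gas phase.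

The standard state of a free energy for dissolved molecules is the reference concentration at which each species is counted. Taking that state, I write a 28.9 kcal/mol barrier in free energy (harmonic, 1 M) above the separated molecules at ωB97M-V/def2-TZVP//B3LYP-D3(BJ)/def2-SVP in the gas phase. With the low modes treated as well, I arrive at a 30.9 kcal/mol barrier in free energy (low modes after Grimme, 1 M) above the separated molecules at ωB97M-V/def2-TZVP//B3LYP-D3(BJ)/def2-SVP in the gas phase.

Next I keep the geometries and change the level. With the saddle point and the minima on both sides kept as optimised at B3LYP-D3(BJ)/def2-SVP, the barrier in electronic energy above the separated molecules in the gas phase comes to 7.1 kcal/mol at B3LYP-D3(BJ)/def2-SVP, 21.3 kcal/mol at M06-2X/6-31G(d), 23.2 kcal/mol at M06-2X/def2-TZVP, 17.4 kcal/mol at ωB97X-D/def2-SVP and 19.5 kcal/mol at ωB97M-V/def2-TZVP. Step by step, in electronic energy in the gas phase, the change from B3LYP-D3(BJ)/def2-SVP to M06-2X/6-31G(d)//B3LYP-D3(BJ)/def2-SVP raises the barrier, counted from the separated molecules, by 14.2 kcal/mol. Next, in electronic energy in the gas phase, the change from B3LYP-D3(BJ)/def2-SVP to M06-2X/def2-TZVP//B3LYP-D3(BJ)/def2-SVP raises the barrier, counted from the separated molecules, by 16.1 kcal/mol. And in electronic energy in the gas phase, the change from B3LYP-D3(BJ)/def2-SVP to ωB97X-D/def2-SVP//B3LYP-D3(BJ)/def2-SVP raises the barrier, counted from the separated molecules, by 10.3 kcal/mol.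

Solvent comes in now. For acetonitrile, going from the gas phase to a conductor-like polarizable continuum model of acetonitrile at B3LYP-D3(BJ)/def2-SVP, in electronic energy, moves the barrier, counted from the separated molecules, by 0.8 kcal/mol, which counts as about the same. The second model gives this: going from the gas phase to the SMD (solvation model based on density) continuum model of acetonitrile at B3LYP-D3(BJ)/def2-SVP, in electronic energy, raises the barrier, counted from the separated molecules, by 1.4 kcal/mol. For toluene, going from the gas phase to a conductor-like polarizable continuum model of toluene at B3LYP-D3(BJ)/def2-SVP, in electronic energy, moves the barrier, counted from the separated molecules, by 0.4 kcal/mol, which counts as about the same. Its second model follows: going from the gas phase to the SMD (solvation model based on density) continuum model of toluene at B3LYP-D3(BJ)/def2-SVP, in electronic energy, raises the barrier, counted from the separated molecules, by 1.1 kcal/mol.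

Where does the step lead? I note a -60.8 kcal/mol reaction energy in electronic energy between the minima at the two ends of the path at B3LYP-D3(BJ)/def2-SVP in the gas phase. I get a -75.3 kcal/mol reaction energy in electronic energy between the minima at the two ends of the path at ωB97M-V/def2-TZVP//B3LYP-D3(BJ)/def2-SVP in the gas phase. The separate molecules have a -69.5 kcal/mol reaction energy in electronic energy between the separate, relaxed molecules of the two sides at ωB97M-V/def2-TZVP//B3LYP-D3(BJ)/def2-SVP in the gas phase. The blind forecast of -68.0 kcal/mol for the reaction energy in electronic energy between the separate, relaxed molecules of the two sides at ωB97M-V/def2-TZVP//B3LYP-D3(BJ)/def2-SVP in the gas phase lies 1.5 kcal/mol over the calculated value and counts as a hit.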